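`C[C:1](C)(c1cc(F)cc(F)c1)[C:2](=[O:8])[N-:6][Cl:4]`

C1-N6, C1-C2 and N6-Cl4 are the bonds to watch in `C[C:1](C)(c1cc(F)cc(F)c1)[C:2](=[O:8])[N-:6][Cl:4]>>C[C:1](C)(c1cc(F)cc(F)c1)[N:6]=[C:2]=[O:8].[Cl-:4]`. C1-N6 forms, while C1-C2 and N6-Cl4 break. The step drawn here, read from left to right, is a Hofmann rearrangement of an N-haloamide anion to an isocyanate and a halide ion.

Start with what sits where. C1 is a quaternary carbon carrying two methyl groups and a difluorophenyl ring, and it is bonded to the carbonyl carbon C2. C2 is bonded to N6, the nitrogen with the negative charge, and N6 holds the chlorine Cl4. So C1 has to move from C2 across to N6, and the chlorine has to leave as chloride. In the drawn product, C2-N6 rises to a double bond.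

That leaves practical questions. Does the chlorine go on its own and leave an intermediate behind, or does the carbon shift in the same event? Which of the three bonds has moved furthest at the transition state? What does the step cost, and where does it end?

On the first question, the path runs in one stage. The transition state has a single imaginary frequency of 441i cm-1, with 2.25 Å for C1-N6 and 1.84 Å for C1-C2 and 2.37 Å for N6-Cl4 at the transition state. For scale, the reactant has C1-C2 measuring 1.57 Å at the reactant end of the path and N6-Cl4 measuring 1.81 Å. The new bond in the product has C1-N6 measuring 1.45 Å at the product end of the path.

To follow how far each bond has come, by bond order is meant the Wiberg bond order in the IAO basis, by charge the IAO charge, at B3LYP-D3(BJ)/ma-def2-SVP (with p functions on hydrogen). N6-Cl4 has covered 61% of the way to its product bond order at the transition state, and C1-C2 has covered 44% of the way to its product bond order. C1-N6 has covered 20% of the way to its product bond order. Along the path N6-Cl4 changes before C1-N6. Comparing the two bonds that break, the bond order of N6-Cl4 at the transition state, 0.36, is smaller than that of C1-C2, 0.49, and at the transition state, C1-C2 is less advanced than N6-Cl4. On average the three forming and breaking bonds stand at 42% of their change in bond order at the transition state, and this is a central transition state.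

Where does the electron density go as the chlorine departs? The calculation puts -0.14 e on Cl4 at the reactant end of the path and -0.67 e on Cl4 at the transition state. Alongside that stand -0.54 e on N6 at the reactant end of the path and -0.35 e on N6 at the transition state.

Now the energy: energies are given in electronic energy at ωB97M-V/def2-TZVP//B3LYP-D3(BJ)/ma-def2-SVP (with p functions on hydrogen) in a conductor-like polarizable continuum model of water and a barrier is counted from the minimum at the reactant end of the path, unless something else is named; the geometries were optimised in that medium too. Reaching the transition state takes a 23.0 kcal/mol barrier above the minimum at the reactant end of the path, in electronic energy at ωB97M-V/def2-TZVP//B3LYP-D3(BJ)/ma-def2-SVP (with p functions on hydrogen) in a conductor-like polarizable continuum model of water. The step ends with a reaction energy that comes to -41.0 kcal/mol between the minima at the two ends of the path, in electronic energy at ωB97M-V/def2-TZVP//B3LYP-D3(BJ)/ma-def2-SVP (with p functions on hydrogen) in a conductor-like polarizable continuum model of water.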